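`CC(C)/[CH:1]=[S+:9]/[O-:3].FC(F)(F)[C:4]#[CH:5]`

Two bonds have to be made: C1-C5, from the carbon end of the sulfur compound to the hydrogen-bearing carbon of the alkyne, and O3-C4, from the oxygen end of the sulfur compound to the alkyne carbon that carries the trifluoromethyl group. The drawn structures show no bond that breaks outright. The C1-S9 double bond drops to a single bond. The C5-C4 triple bond drops to a double bond. The S9-O3 link is drawn as a single bond in the reactant and in the product, while the formal charges of the reactant, plus on S9 and minus on O3, are absent from the product.

The whole reaction is written `CC(C)/[CH:1]=[S+:9]/[O-:3].FC(F)(F)[C:4]#[CH:5]>>CC(C)[C@H:1]1[S:9][O:3][C:4](C(F)(F)F)=[CH:5]1`. One reactant, `CC(C)/C=[S+]/[O-]`, is an open chain of carbon, sulfur and oxygen, labelled `CC(C)/[CH:1]=[S+:9]/[O-:3]`. C1 carries one hydrogen and an isopropyl group, and as drawn the isopropyl group stands trans to O3 at the carbon-sulfur double bond. S9 is bonded to C1 and O3 alone, and O3 is the terminal atom of the chain. The other reactant, `C#CC(F)(F)F`, is a terminal alkyne, labelled `FC(F)(F)[C:4]#[CH:5]`. Its C4 bears the trifluoromethyl group and its C5 bears one hydrogen.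

The product, `CC(C)[C@@H]1C=C(C(F)(F)F)OS1`, is a five-membered ring of three carbons, one sulfur and one oxygen. Going round it as labelled, `CC(C)[C@H:1]1[S:9][O:3][C:4](C(F)(F)F)=[CH:5]1`, C1 is bonded to S9, S9 to O3, O3 to C4, C4 to C5 by the ring's double bond, and C5 back to C1. The isopropyl group remains on C1, now a saturated ring carbon with its hydrogen and a defined configuration as drawn. The trifluoromethyl group remains on C4, the ring carbon bonded to O3, and C5 keeps its hydrogen.

For this reaction's class there is a card, counted over 44 reactions that we computed ourselves; as drawn, each is a 1,3-dipolar cycloaddition of a sulfine (a thiocarbonyl oxide) to an alkyne, and each has a path that joins its two ends; all of them are computed here along the path that bonds the substituted carbon of the alkyne to the oxygen end of the dipole, and vary in the group trans to the oxygen on the thiocarbonyl S-oxide's hydrogen-bearing carbon and in the group on the triple bond. Energies are electronic energies at ωB97M-V/def2-TZVP//B3LYP-D3(BJ)/def2-SVP in the gas phase; a barrier counts from the separated molecules. The card's median barrier is 17.9 kcal/mol, and eight of ten of its barriers lie between 15.9 kcal/mol and 20.4 kcal/mol. How far such an estimate carries, the members show: left out in turn and given the median of the others, they are missed by 1.3 kcal/mol on the mean; for 75% of them the estimate lies within two kcal/mol. For this reaction the estimate, the median of the other members, is 17.9 kcal/mol. Calculated, the barrier is 19.2 kcal/mol. Against the card's middle eight tenths this barrier lies inside the span. The estimate missed by 1.3 kcal/mol, too low; that is about as large as the card's mean error of 1.3 kcal/mol. At the saddle point, for C1-C5 the card's middle eight tenths run from 2.06 Å to 2.24 Å, the card's estimate is 2.09 Å, the calculated length 2.23 Å; for O3-C4 the card's middle eight tenths run from 2.13 Å to 2.42 Å, the card's estimate is 2.36 Å, the calculated length 2.15 Å. As judged by how far its bonds have changed, the saddle point is early.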